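`C[C:3](C)=[N+:2]=[N-:8].COC(=O)[C:6]#[N:5]`

Two methyl groups sit on C3, the carbon end of the diazo molecule, and a methyl ester group sits on C6, the carbon of the nitrile: `C[C:3](C)=[N+:2]=[N-:8].COC(=O)[C:6]#[N:5]>>COC(=O)[C:6]1=[N:5][N:8]=[N:2][C:3]1(C)C`. As drawn, from left to right, this step is a 1,3-dipolar cycloaddition of a diazo compound to a nitrile.

The diazo molecule, `C[C:3](C)=[N+:2]=[N-:8]`, is built on a chain of three atoms, C3, N2 and N8. C3 carries its two methyl groups and is joined by a double bond to N2, which bears a formal positive charge. N2 is in turn joined by a double bond to the terminal N8, which bears a formal negative charge. The other molecule, `COC(=O)[C:6]#[N:5]`, is an ester whose carbonyl carbon is bonded directly to the cyano group. Its C6 is joined by a triple bond to N5, and N5 is the terminal atom of the molecule. The carbonyl carbon is the one neighbour of C6 beyond N5, and the methoxy group of the ester stands on that carbonyl carbon, one atom away from C6. Neither C3 nor C6 carries a hydrogen atom.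

Two bonds form between the molecules: C3-C6 joins the two carbon ends, and N8-N5 joins the two nitrogen ends. In the same step, C3-N2 drops to a single bond and C6-N5 drops to a double bond. The product, `COC(=O)[C:6]1=[N:5][N:8]=[N:2][C:3]1(C)C`, is a five-membered ring of two carbon atoms and three nitrogen atoms in a row. The formal charges on N2 and N8 are gone from the drawing, C3 now bears its two methyl groups beside two ring bonds, and C6 bears the ester group and a double bond to N5.

The geometries come from B3LYP-D3(BJ)/def2-SVP; the barriers, electronic energies in the gas phase, count from the separated molecules. At M06-2X/def2-TZVP this step's barrier is 10.7 kcal/mol, at ωB97M-V/def2-TZVP 9.2 kcal/mol: a move by -1.5 kcal/mol. The 47 steps of its class computed alike show -1.8 kcal/mol in the median for that change, eight of ten between -2.9 kcal/mol and -1.0 kcal/mol: this step lies inside that span. What to allow for on a next step of this class computed alike: 1.1 kcal/mol around the barrier at M06-2X/def2-TZVP with the class's median added, as in eight of ten or more of these steps. For this step the sum is 8.9 kcal/mol and the barrier at ωB97M-V/def2-TZVP 9.2 kcal/mol: 0.3 kcal/mol apart, within the allowance; with nothing added the two barriers lie 1.5 kcal/mol apart; this step is itself among the 47 steps counted.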